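`C[N-:2][N+:9]#[C:4]C(F)(F)F.C[C:1](CO)=[CH2:3]`

Bonds to make and unmake, by label: C4-C1 forms and N2-C3 forms, so two new bonds. No bond breaks outright. C4-N9 drops from the triple bond as drawn to a double bond, and C1-C3 drops to a single bond.

First molecule: `C[N-:2][N+:9]#[C:4]C(F)(F)F`. The reacting atoms are a chain of three, N2, N9 and C4. N2 is one end, with the formal minus charge and a methyl group. N9 is the middle atom, with the formal plus charge and no substituent. C4 is the other end and carries the trifluoromethyl group.

Second molecule: `C[C:1](CO)=[CH2:3]`, methallyl alcohol. Its double bond lies between C1 and C3. C3 is a bare methylene end with two hydrogens. C1 is the substituted end, with a methyl group and a hydroxymethyl group on it, so the hydroxyl oxygen stands one carbon away from C1.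

Product: `C[N:2]1[N:9]=[C:4](C(F)(F)F)[C@@:1](C)(CO)[CH2:3]1`. Walking round it gives N2, N9, C4, C1, C3 and back to N2, a ring of five atoms with the two nitrogens adjacent. It is neutral as drawn, with no formal charges left. The ring's one double bond lies between N9 and C4. N2 keeps its methyl group. C4 keeps the trifluoromethyl group, which now stands on the carbon of that ring double bond. C1 keeps both the methyl and the hydroxymethyl group and is now a quaternary ring carbon and a stereocentre, drawn as one enantiomer. C3 is a ring methylene between C1 and N2. The hydroxyl group stays as drawn, at the end of its arm on C1.

As drawn, this reaction is a 1,3-dipolar cycloaddition of a nitrile imine to an alkene; a card of that class is counted over 33 such reactions that we have computed ourselves, each with a path that joins its two ends; all of them are computed here along the path that bonds the substituted carbon of the alkene to the carbon end of the dipole, and pair a nitrile imine with a 1,1-disubstituted alkene, allene, a doubly activated cyclic alkene or a doubly activated open-chain alkene. A barrier counts from the separated molecules; all energies are electronic, at ωB97M-V/def2-TZVP//B3LYP-D3(BJ)/def2-SVP in the gas phase. On the card the middle eight tenths of the barriers run from 3.4 kcal/mol to 11.7 kcal/mol, around a median of 7.8 kcal/mol. With each member left out in turn, the median of the others misses its barrier by 3.2 kcal/mol on the mean and comes within two kcal/mol for 39% of them. This reaction's own estimate, made without it, is 7.7 kcal/mol. The barrier from the calculation itself is 8.4 kcal/mol. That lies inside the span of the card's middle eight tenths. The estimate came out 0.7 kcal/mol too low, a miss smaller than the card's mean error of 3.2 kcal/mol. At the saddle point, C4-C1 measures 2.29 Å to 2.45 Å in eight of ten of the card's reactions, 2.34 Å by the card's estimate and 2.39 Å in the calculation; N2-C3 measures 2.18 Å to 2.43 Å in eight of ten of the card's reactions, 2.36 Å by the card's estimate and 2.43 Å in the calculation. Judged by how far the bond changes have come, the transition state is early.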